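`C/[N+:8]([CH2-:7])=[CH:1]/[C:4](C)=O.C[CH:2]=[CH2:9]>>C[N:8]1[CH2:7][CH2:9][C@H:2](C)[C@H:1]1[C:4](C)=O`

`C/[N+:8]([CH2-:7])=[CH:1]/c1ccc(F)cc1.C[CH:2]=[CH2:9]>>C[N:8]1[CH2:7][CH2:9][C@@H:2](C)[C@@H:1]1c1ccc(F)cc1`

Each of the two reactions drawn here, read from left to right, is a 1,3-dipolar cycloaddition of an azomethine ylide to an alkene.

What stays the same in the acetyl member and the 4-fluorophenyl member is the alkene and the core of the ylide. The alkene is propene, with the double bond C2-C9, a methyl group on C2 and C9 as the methylene end. In the ylide, N8 carries a methyl group and the formal positive charge, C7 is a methylene carbon with the formal negative charge, and C1 is a carbon with one hydrogen, drawn with a double bond to N8. Two bonds form in each reaction: C1-C2 and C7-C9. C2-C9 and C1-N8 each drop to a single bond. Every atom of both partners ends up in the product. The one group that changes sits on C1, an atom that gains a bond. In the acetyl member it is a methyl ketone, joined through its carbonyl carbon C4. In the 4-fluorophenyl member it is a benzene ring joined directly to C1, with fluorine on the ring carbon opposite that join. Each product is a saturated ring of five atoms, a pyrrolidine. Its ring runs N8, C7, C9, C2, C1, with methyl groups on N8 and C2 and the changed group on C1.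

The numbers compared are electronic energies in the gas phase; a gap is called only where it is larger than 1.0 kcal/mol; for either member a barrier is the height above the separated molecules; one set of geometries, from B3LYP-D3(BJ)/def2-SVP, serves both levels.

At M06-2X/def2-TZVP the calculation gives 6.7 kcal/mol for the acetyl member and 3.7 kcal/mol for the 4-fluorophenyl member: the two lie 3.0 kcal/mol apart, and the 4-fluorophenyl member has the lower barrier.

At ωB97M-V/def2-TZVP, the acetyl member has a barrier of 6.7 kcal/mol and the 4-fluorophenyl member one of 3.1 kcal/mol: the 4-fluorophenyl member has the lower one, by 3.6 kcal/mol.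

The acetyl member's barrier moves by 0.0 kcal/mol from M06-2X/def2-TZVP to ωB97M-V/def2-TZVP, the 4-fluorophenyl member's by -0.6 kcal/mol; the gap between the two, counted as the 4-fluorophenyl member's barrier less the acetyl member's, changes from -3.0 kcal/mol to -3.6 kcal/mol, by 0.6 kcal/mol.

Taking the counted pairs of the class together, 93 pairs of 110 reactions, by size, the median move is 0.2 kcal/mol for a barrier and 0.2 kcal/mol for a gap, and eight gaps of ten move by 0.4 kcal/mol or less; 60 of the pairs have a gap that is called at M06-2X/def2-TZVP: at ωB97M-V/def2-TZVP the order is kept in 56 of these, turned round in none and too close to call in 4; this pair is one of those counted.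

Should a further pair of this class come up, the gap at M06-2X/def2-TZVP stands for the gap at ωB97M-V/def2-TZVP, give or take 0.4 kcal/mol in eight cases of ten; against a gap's 0.2 kcal/mol, a barrier's own median move is 0.2 kcal/mol: no more; these numbers are on the change of level alone, not on how true either level is.

This pair's own move of the gap, 0.6 kcal/mol, lies beyond the 0.4 kcal/mol of eight in ten; and the order stands: the lower barrier is the 4-fluorophenyl member's at M06-2X/def2-TZVP and at ωB97M-V/def2-TZVP.

How often such an estimate holds was counted on some computed cases of the class; for further cases it may hold less often.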